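In `O=[C:5]1[O:9][CH2:6][C@H:8]1C(F)(F)F>>O=[C:5]=[O:9].FC(F)(F)[CH:8]=[CH2:6]`, the drawing places a trifluoromethyl group and one hydrogen on C8, two hydrogens on C6, and a carbonyl oxygen on C5. As drawn, from left to right, this step is a loss of carbon dioxide from a beta-lactone ([2+2] cycloreversion to an alkene). The reactant, `O=[C:5]1[O:9][CH2:6][C@H:8]1C(F)(F)F`, is a single molecule built on a four-membered ring of C5, O9, C6 and C8, and the drawing marks C8 as a stereocentre. The product side holds two molecules. One is carbon dioxide, `O=[C:5]=[O:9]`, in which C5 carries O9 and the former carbonyl oxygen. The other is an alkene, `[CH2:6]=[CH:8]C(F)(F)F`, with its trifluoromethyl group on C8 and a methylene end at C6. Two bonds break: C8-C5, between the carbon bearing the trifluoromethyl group and the carbonyl carbon, and C6-O9, between the methylene carbon and the ring oxygen. No new bond joins atoms that are unbonded in the reactant. C8-C6 rises to a double bond, and O9-C5 rises to a double bond. The stereocentre at C8 is gone on the product side, where C8 is an alkene carbon bearing one hydrogen. Geometries, harmonic frequencies and energies are all computed at B3LYP-D3(BJ)/def2-SVP in the gas phase; each reaction energy is the difference between the separate, relaxed molecules of the two sides: what the product side has, less what the reactant side has; throughout this class one molecule becomes two. For this step the calculation gives a reaction energy of -11.6 kcal/mol in electronic energy and of -14.8 kcal/mol with zero-point energy: its correction is -3.2 kcal/mol. Zero-point energy is what vibrations hold even at absolute zero; where one molecule splits, some of its vibrations turn into translation and rotation of the two parts, which takes from the product side's zero-point energy. Across all classes, over 8,144 computed steps in which one molecule becomes two (none larger than 24 non-hydrogen atoms), the corrections have their median at -3.8 kcal/mol; -5.0 kcal/mol to -2.4 kcal/mol holds four in five; so a step of no known class is estimated by its electronic reaction energy less 3.8 kcal/mol, with 1.4 kcal/mol as the margin. Narrowed to this class (172 counted steps) the median correction is -2.6 kcal/mol and four in five fall between -3.2 kcal/mol and -2.3 kcal/mol; this step lies at the lower end of that range. The class's rule gives a further step's reaction energy with zero-point energy as its electronic reaction energy less 2.6 kcal/mol, give or take 0.6 kcal/mol (how far that range reaches from its median); neither margin says how accurate a reaction energy is at this level: each measures the spread of the correction. For this step the count of molecules alone leads to -15.4 kcal/mol, the calculation to -14.8 kcal/mol: a gap of 0.6 kcal/mol, inside the count's margin of 1.4 kcal/mol. Worked with the class's median, -11.6 kcal/mol less 2.6 kcal/mol comes to -14.2 kcal/mol, 0.6 kcal/mol from the computed -14.8 kcal/mol, inside the class's margin of 0.6 kcal/mol; here the two rules come equally near.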